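The two reactions differ in one group. In `C#CCC(=O)N(C)C` the methylene carbon on the alkyne bears a dimethylcarbamoyl group, bonded through its carbonyl carbon; in `C#CCOC(=O)OC` the same methylene carbon bears a methoxycarbonyloxy group, bonded through oxygen. Everything else is shared, including the partner `O=C=C(F)F`. The reaction as drawn for the dimethylcarbamoyl member is `O=[C:2]=[C:5](F)F.CN(C)C(=O)C[C:9]#[CH:7]>>CN(C)C(=O)C[C:9]1=[CH:7][C:2](=O)[C:5]1(F)F`, and the methoxycarbonyloxy member maps onto it atom for atom. Two bonds form: C5-C9, from the difluorinated carbon of the ketene to the inner alkyne carbon, and C2-C7, from the carbonyl carbon of the ketene to the terminal alkyne carbon. C5-C2, double in the ketene, is single in the product, and C7-C9, triple in the alkyne, is double there. Each product holds a four-membered ring. The varied group stands on no atom that gains a bond: the methylene carbon lies between it and C9.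

What does the exchange do to the barrier? Does it reach the two new bonds equally? Which of them has come further in each member, and where does the charge differ?

Here the level is ωB97M-V/def2-TZVP//B3LYP-D3(BJ)/def2-SVP in the gas phase, energies are told in electronic energy and a barrier is measured from the separated molecules, save where something else is named. In the calculation, going from the methoxycarbonyloxy member to the dimethylcarbamoyl member lowers the barrier in electronic energy above the separated molecules at ωB97M-V/def2-TZVP//B3LYP-D3(BJ)/def2-SVP in the gas phase by 3.4 kcal/mol, from 8.4 kcal/mol to 5.0 kcal/mol.

Now the two transition states, each on its own. By bond order is meant the Wiberg bond order in the IAO basis, by charge the IAO charge, at B3LYP-D3(BJ)/def2-SVP. The transition state is early in both members. The varied group is attached, through the methylene carbon, to C9. The bond to take up now is C5-C9, then C2-C7. At the transition state of the methoxycarbonyloxy member, C5-C9 is less advanced than C2-C7. At the transition state of the dimethylcarbamoyl member, C2-C7 is further along than C5-C9. The two members are about the same in the share of its change in bond order that C5-C9 has made, the share of its change in bond order that C2-C7 has made, the charge on C2 and the charge on C9, all at the transition state.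

That leaves C7 and C5. C7 is the terminal alkyne carbon, the one carrying hydrogen. There, the charge on C7 at the transition state of the dimethylcarbamoyl member, -0.19 e, is more negative than that at the transition state of the methoxycarbonyloxy member, -0.15 e. C5 carries the two fluorine atoms. The calculation places there a charge of 0.41 e on C5 at the transition state of the methoxycarbonyloxy member beside a charge of 0.39 e on C5 at the transition state of the dimethylcarbamoyl member.

Where does each step end? The reaction energy in electronic energy between the separate, relaxed molecules of the two sides at ωB97M-V/def2-TZVP//B3LYP-D3(BJ)/def2-SVP in the gas phase for the methoxycarbonyloxy member, -74.8 kcal/mol, and that for the dimethylcarbamoyl member, -74.0 kcal/mol, are about the same. Last, the barriers once more: the barrier in electronic energy above the separated molecules at B3LYP-D3(BJ)/def2-SVP in the gas phase for the dimethylcarbamoyl member, -0.9 kcal/mol, is lower than that for the methoxycarbonyloxy member, 2.6 kcal/mol.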